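Start with what you can read off the drawing, `[H]/N=[CH:6]/[C:4](C)=[C:7](/C)[O:5]C>>[H]/N=[CH:6]/[O:5]C.C[C:7]#[C:4]C`: a methyl group sits on C4, another on C7 and a third on O5, while C6 carries a hydrogen and a doubly bonded nitrogen that bears a hydrogen of its own. The bonds that change in this step: a carbon-oxygen bond forms, a carbon-carbon bond breaks, a carbon-oxygen bond breaks and a carbon-carbon double bond becomes a triple bond; the members of its class, steps that start from one molecule, drawn from a public data set and recomputed here, share this pattern. The class takes in which changing bonds share an atom and leaves out all else in a structure; in size the members go up to 10 non-hydrogen atoms. What is this molecule? It is an enol ether with an imine group on its carbon chain: O5 is the methoxy oxygen on C7, C7-C4 is the double bond, and C6 is the imine carbon on C4. Which atoms react? Read along the chain and you meet C6, C4, C7 and O5, with C6 and O5 at its two ends and unbonded. At the saddle point these reacting atoms form a ring of four atoms. Which bonds change? C6-O5 forms, C4-C6 breaks and C7-O5 breaks, and C7-C4, drawn double in the reactant, is a triple bond in the product. What do you get? Two molecules from one: in the first, C6 bears the methoxy oxygen, its hydrogen and the imine nitrogen; the second is a four-carbon alkyne, with C4 and C7 each bearing a methyl group and the triple bond. Gas phase, electronic energies, barriers from the minimum at the reactant end of the path; the geometries come from B3LYP-D3(BJ)/def2-SVP. 90.9 kcal/mol at B3LYP-D3(BJ)/def2-SVP, 91.1 kcal/mol at ωB97M-V/def2-TZVP: this step's barrier moves by +0.2 kcal/mol between the two. The 87 steps of its class computed alike show +0.3 kcal/mol in the median for that change, eight of ten between -4.0 kcal/mol and +4.1 kcal/mol: this step lies inside that span. The class's median move is small, +0.3 kcal/mol, so it is the allowance that counts; for a next step computed alike expect the barrier at ωB97M-V/def2-TZVP within 4.3 kcal/mol of its barrier at B3LYP-D3(BJ)/def2-SVP plus the class's median: the sum lay that near in eight of ten or more of the steps counted. If nothing is added, this step's barrier at B3LYP-D3(BJ)/def2-SVP is 0.2 kcal/mol off the one at ωB97M-V/def2-TZVP; the class's median added gives a sum of 91.2 kcal/mol, 0.1 kcal/mol away: within the allowance. This step is one of the 87 steps counted.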